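What the forecaster could see was the drawing of the step, with its reacting atoms labelled: `COC(C[S:3][O:1][CH2:2][C:4]#[CH:7])OC>>COC(C[S@:3]([CH:7]=[C:4]=[CH2:2])=[O:1])OC`. Energies, distances and charges from the calculation lay outside its view. The step drawn here, read from left to right, is a [2,3]-sigmatropic rearrangement of a propargylic sulfenate to an allenyl sulfoxide. In the reactant, the sulfur S3 carries a two-carbon arm with two methoxy groups and is bonded to O1. O1 is bonded to the methylene carbon C2, C2 is bonded to C4, and C4 is triply bonded to the terminal carbon C7. In the product, S3 is bonded to C7 and doubly bonded to O1, while C7, C4 and C2 make up the allene. As drawn, C7-S3 forms and C2-O1 breaks. O1-S3 rises to a double bond, C4-C2 rises to a double bond, and C7-C4 drops to a double bond. At the transition state the reacting atoms form a ring of five atoms.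

The forecaster reasoned that the step would give up a weak sulfur-oxygen single bond and a carbon-oxygen single bond. It expected a strong sulfur-oxygen double bond and a carbon-sulfur bond to take their place. The forecaster thought that the allene would not offset this gain. The forecaster concluded that the step should be clearly exothermic. The forecaster inferred that the transition state should lie on the reactant side and should be early. It expected the carbon-oxygen bond to be only moderately stretched at that point. The forecaster argued that a large, polarizable sulfur could keep its forming bond to C7 long and still gain substantial stabilization. The forecaster guessed a length for each of these two bonds. It also guessed a barrier from the range it associated with sulfenate rearrangements.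

Unless something else is named, an energy here is an electronic energy at ωB97M-V/def2-TZVP on geometries from B3LYP-D3(BJ)/def2-SVP in the gas phase, and a barrier is counted from the reactant at its lowest located minimum. For the step as a whole the calculation gives a reaction energy of -4.7 kcal/mol in electronic energy between the separate, relaxed molecules of the two sides at ωB97M-V/def2-TZVP//B3LYP-D3(BJ)/def2-SVP in the gas phase. The saddle point between the two ends stands at a barrier in electronic energy above the reactant at its lowest located minimum at ωB97M-V/def2-TZVP//B3LYP-D3(BJ)/def2-SVP in the gas phase that comes to 23.3 kcal/mol. The blind forecast of 18.0 kcal/mol for the barrier in electronic energy above the reactant at its lowest located minimum at ωB97M-V/def2-TZVP//B3LYP-D3(BJ)/def2-SVP in the gas phase came out 5.3 kcal/mol too low.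

Next come the geometries. The breaking bond begins with a C2-O1 distance of 1.43 Å at the reactant end of the path. The optimised saddle point has a C2-O1 distance of 1.85 Å at the transition state. The forecast of 1.95 Å for C2-O1 came out 0.10 Å too long, which counts as a hit. On the sulfur side, the same structure has a C7-S3 distance of 2.27 Å. The forecast of 2.35 Å for C7-S3 came out 0.08 Å too long, which counts as a hit. The new bond ends with a C7-S3 distance of 1.83 Å at the product end of the path.

The motion across the saddle point appears in a single imaginary frequency of 363i cm-1. Of the stretching of the two forming and breaking bonds in the imaginary mode, C2-O1 makes up 79%, and of the stretching of the two forming and breaking bonds in the imaginary mode, C7-S3 makes up 21%. Along the path the bonds change in one stage, and along the path C7-S3 and C2-O1 change together.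

The electronic structure comes next. The bond orders are of Wiberg's kind, in the IAO basis and the charges are IAO charges, at B3LYP-D3(BJ)/def2-SVP. The two bonds drawn as forming and breaking show a C7-S3 bond order of 0.42 at the transition state and a C2-O1 bond order of 0.51. Elsewhere in the ring the saddle point has a C4-C2 bond order of 1.39, an O1-S3 bond order of 1.11 and a C7-C4 bond order of 2.36. The sulfur goes from S3 with a charge of 0.33 e at the reactant end of the path to S3 with a charge of 0.68 e at the transition state. Its oxygen partner goes from O1 with a charge of -0.50 e at the reactant end of the path to O1 with a charge of -0.65 e at the transition state.

How far has the step come at the saddle point? C7-S3 stands at 51% of its change in bond order, and C2-O1 stands at 46% of its change in bond order. On average the two forming and breaking bonds stand at 49% of their change in bond order, with a synchronicity of 0.95 at the transition state. The blind forecast that the transition state would be early does not hold: the saddle point is central.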